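What happens to the atoms in `Br[C:6]#[N+:5][O-:1].CC(C)N(C)[C:9]#[N:7]>>CC(C)N(C)[c:9]1[o:1][n:5][c:6](Br)[n:7]1`, and how high is the barrier of this step? Two bonds have to be made, C6-N7 and O1-C9, and no bond between the labelled atoms has to be broken entirely. The step drawn here, read from left to right, is a 1,3-dipolar cycloaddition of a nitrile oxide to a nitrile. The nitrile oxide is a three-atom chain: C6 bears the bromine and is drawn triple-bonded to N5, which carries a formal positive charge, and N5 is singly bonded to O1, which carries a formal negative charge. The nitrile has its triple bond between C9 and N7, and C9 bears an amino nitrogen with a methyl and an isopropyl group on it. C6-N5 and N7-C9 each drop to a double bond. The product holds a new five-membered ring, in which C6 bears the bromine and C9 the amino group. Measured from the separated molecules, the two barriers share one level, B3LYP-D3(BJ)/def2-SVP in the gas phase, which also gave geometries and harmonic frequencies; in this class two molecules meet at the saddle point. To the electronic barrier is added the change in zero-point energy, the energy that a molecule's vibrations keep even at absolute zero. This step's barrier is 7.0 kcal/mol in electronic energy and 7.5 kcal/mol with zero-point energy: a correction of +0.5 kcal/mol. Counted over 66 of the class's steps, the correction has a median of +0.7 kcal/mol; the middle four fifths reach from +0.4 kcal/mol to +1.2 kcal/mol; the step told here lies inside that range. On a further step of the class add 0.7 kcal/mol to the electronic barrier and keep a margin of 0.5 kcal/mol: that held in at least four of five counted steps. Here: 7.7 kcal/mol by the sum, 7.5 kcal/mol by the calculation: 0.2 kcal/mol apart, inside the margin.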